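I read the drawing: `C[Si](C)(C)O[CH2:1][C:7][N:8](C)C>>C[Si](C)(C)O/[CH:1]=[CH:7]/[N:8](C)C`. C7 carries the dimethylamino group through N8 and has one more bond, to C1. C1 carries H1, a second hydrogen and an oxygen, and that oxygen bears a trimethylsilyl group. As drawn, from left to right, this step is a 1,2-shift of hydrogen in a singlet carbene. H1-C7 forms. H1-C1 breaks. C1-C7 rises to a double bond. The oxygen stays on C1, and N8 stays on C7.

I now commit to one saddle point between these two ends. How high is it? When I quote its barrier, which kind of energy do I mean? What does each kind give, and what does each method give on the same geometries?

A number needs a convention, and I fix it now. Unless something else is named, an energy here is an electronic energy at ωB97M-V/def2-TZVP on geometries from B3LYP-D3(BJ)/def2-SVP in the gas phase, and a barrier is counted from the reactant at its lowest located minimum. My starting point for the shift of H1 is a barrier in electronic energy above the reactant at its lowest located minimum at ωB97M-V/def2-TZVP//B3LYP-D3(BJ)/def2-SVP in the gas phase that comes to 28.5 kcal/mol.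

Now I go through the kinds of energy, one at a time. I start with a barrier in electronic energy with zero-point energy above the reactant at its lowest located minimum at ωB97M-V/def2-TZVP//B3LYP-D3(BJ)/def2-SVP in the gas phase that comes to 25.9 kcal/mol. I carry on to a barrier in enthalpy above the reactant at its lowest located minimum at ωB97M-V/def2-TZVP//B3LYP-D3(BJ)/def2-SVP in the gas phase that comes to 25.6 kcal/mol. I make the same comparison on the method that made the geometries. Going from electronic energy to electronic energy with zero-point energy at B3LYP-D3(BJ)/def2-SVP in the gas phase lowers the barrier, counted from the reactant at its lowest located minimum, by 2.6 kcal/mol, and going from electronic energy to enthalpy at B3LYP-D3(BJ)/def2-SVP in the gas phase lowers the barrier, counted from the reactant at its lowest located minimum, by 2.9 kcal/mol.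

The free energy of activation is the difference in free energy between the saddle point and the reactant, the quantity that enters the rate constant of the step. That brings me to a barrier in free energy (harmonic, 1 atm) above the reactant at its lowest located minimum at ωB97M-V/def2-TZVP//B3LYP-D3(BJ)/def2-SVP in the gas phase that comes to 26.9 kcal/mol. Going from electronic energy to free energy (harmonic, 1 atm) at B3LYP-D3(BJ)/def2-SVP in the gas phase lowers the barrier, counted from the reactant at its lowest located minimum, by 1.6 kcal/mol. The treatment of low modes is my next choice, and I write down a barrier in free energy (low modes after Grimme, 1 atm) above the reactant at its lowest located minimum at ωB97M-V/def2-TZVP//B3LYP-D3(BJ)/def2-SVP in the gas phase that comes to 26.4 kcal/mol. Going from electronic energy to free energy (low modes after Grimme, 1 atm) at B3LYP-D3(BJ)/def2-SVP in the gas phase lowers the barrier, counted from the reactant at its lowest located minimum, by 2.1 kcal/mol. The standard state is the remaining choice. I change it and reach a barrier in free energy (harmonic, 1 M) above the reactant at its lowest located minimum at ωB97M-V/def2-TZVP//B3LYP-D3(BJ)/def2-SVP in the gas phase that comes to 26.9 kcal/mol. With the other treatment of low modes I reach a barrier in free energy (low modes after Grimme, 1 M) above the reactant at its lowest located minimum at ωB97M-V/def2-TZVP//B3LYP-D3(BJ)/def2-SVP in the gas phase that comes to 26.4 kcal/mol.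

Next I hold the geometries fixed and change only the method. The barrier in electronic energy above the reactant at its lowest located minimum in the gas phase, always with the saddle point and the minima on both sides as optimised at B3LYP-D3(BJ)/def2-SVP, comes to 26.0 kcal/mol at B3LYP-D3(BJ)/def2-SVP, 29.1 kcal/mol at B3LYP/6-31G(d), 28.8 kcal/mol at M06-2X/6-31G(d), 27.9 kcal/mol at M06-2X/def2-TZVP and 28.5 kcal/mol at ωB97M-V/def2-TZVP. I take the methods one by one against the one that made the geometries. In electronic energy in the gas phase, the change from B3LYP-D3(BJ)/def2-SVP to B3LYP/6-31G(d)//B3LYP-D3(BJ)/def2-SVP raises the barrier, counted from the reactant at its lowest located minimum, by 3.1 kcal/mol. I keep that basis and change the functional. In electronic energy in the gas phase, the change from B3LYP-D3(BJ)/def2-SVP to M06-2X/6-31G(d)//B3LYP-D3(BJ)/def2-SVP raises the barrier, counted from the reactant at its lowest located minimum, by 2.8 kcal/mol. Then I keep that functional and change the basis. In electronic energy in the gas phase, the change from B3LYP-D3(BJ)/def2-SVP to M06-2X/def2-TZVP//B3LYP-D3(BJ)/def2-SVP raises the barrier, counted from the reactant at its lowest located minimum, by 1.9 kcal/mol.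

Where does the step lead? The step has a reaction energy in electronic energy between the minima at the two ends of the path at B3LYP-D3(BJ)/def2-SVP in the gas phase that comes to -32.3 kcal/mol. It also has a reaction energy in electronic energy between the minima at the two ends of the path at ωB97M-V/def2-TZVP//B3LYP-D3(BJ)/def2-SVP in the gas phase that comes to -28.1 kcal/mol.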